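`N#C[C:2]1=[C:1](C#N)[C@H:4]2[CH2:8][CH2:3][C@@H:6]1[CH:9]=[C:10]2c1ccc(Br)cc1`

Note to self: read the drawing before anything else. Cyano groups sit on C1 and C2 and a para-bromophenyl group sits on C10, each one bond from a bridgehead carbon, C4 or C6, in the reaction as drawn: `N#C[C:2]1=[C:1](C#N)[C@H:4]2[CH2:8][CH2:3][C@@H:6]1[CH:9]=[C:10]2c1ccc(Br)cc1>>N#C[c:2]1[c:1](C#N)[cH:4][c:10](-c2ccc(Br)cc2)[cH:9][cH:6]1.[CH2:8]=[CH2:3]`.

As drawn, from left to right, this step is a retro-Diels-Alder loss of an alkene from a bicyclooctadiene to an arene.

Left side, one molecule: a bicycle whose bridgeheads C4 and C6 are spanned by three two-carbon links, namely the cyano-bearing alkene C1-C2, the alkene C9-C10 and the saturated link C3-C8. Each bridgehead carries one hydrogen, and C3 and C8 are both methylene carbons. The two bridgeheads differ in what lies beside them: C4 has the aryl-bearing C10 as a neighbour, whereas C9, beside C6, carries only a hydrogen. Right side, two molecules. One is a biaryl: the ring made of C1, C2, C6, C9, C10 and C4 is now an arene, with both cyano groups on it, joined through C10 to the bromophenyl ring. The other is ethene, made of C3 and C8. Gone on the product side are C4-C8 and C6-C3, the two single bonds that tied the saturated link to the bridgeheads. No bond joins two atoms that were unbonded on the left. C3-C8 rises to a double bond. C4-C1, C4-C10, C2-C6 and C6-C9, single as drawn on the left, gain double-bond character in the arene, and C1-C2 and C9-C10, double on the left, become bonds of that arene ring.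

Geometries, harmonic frequencies and energies are all computed at B3LYP-D3(BJ)/def2-SVP in the gas phase; each reaction energy is the difference between the separate, relaxed molecules of the two sides: what the product side has, less what the reactant side has; throughout this class one molecule becomes two; each species counts as an ideal gas at 1 atm, 298.15 K. For this step the calculation gives a reaction energy of 4.6 kcal/mol in electronic energy and of -12.0 kcal/mol in free energy: its correction is -16.6 kcal/mol. -13.2 kcal/mol is the entropy term by itself: splitting one molecule into two trades vibration for translation and rotation; the rest of the correction, -3.4 kcal/mol, is zero-point energy and thermal enthalpy. Across all classes, over 8,144 computed steps in which one molecule becomes two (none larger than 24 non-hydrogen atoms), the corrections centre on a median of -15.1 kcal/mol, with four in five between -17.1 kcal/mol and -13.3 kcal/mol; for a similar step of a class not counted here: take 15.1 kcal/mol off its electronic reaction energy; margin 2.0 kcal/mol. That margin comes from the steps counted, most of which lose a small molecule, and does not hold for every class: many steps that split a molecule take off about 18 kcal/mol. -16.5 kcal/mol is the median correction of 149 counted steps of this one class; four in five of them lie from -17.0 kcal/mol to -15.8 kcal/mol; this step lies inside that range. The finer rule puts the reaction energy in free energy of a further step of the class at its electronic reaction energy less 16.5 kcal/mol, margin 0.7 kcal/mol, that range's farthest reach from its median; the two margins come from how far the corrections scatter; the error of the level itself is in neither. Here the rule by the count of molecules yields -10.5 kcal/mol and the calculation -12.0 kcal/mol: a gap of 1.5 kcal/mol, inside that rule's margin of 2.0 kcal/mol. The class's rule on this step: 4.6 kcal/mol less 16.5 kcal/mol gives -11.9 kcal/mol, 0.1 kcal/mol from the computed -12.0 kcal/mol, inside the class's margin of 0.7 kcal/mol; here the class's rule comes nearer.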